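`C/[CH:6]=[CH:9]\[CH3:4].N[N:2]=[CH2:3]`

Two bonds have to be made and one broken: C6-C3 forms, H4-N2 forms, and C4-H4 breaks. The alkene `C/[CH:6]=[CH:9]\[CH3:4]` carries H4 on the methyl carbon C4, which is joined to the olefinic carbon C9, and C9 is doubly bonded to C6. Its partner `N[N:2]=[CH2:3]` offers a carbon-nitrogen double bond between C3 and N2, with an amino group on N2. In the product `C[CH:6]([CH2:3][NH:2]N)[CH:9]=[CH2:4]` the carbon C6 holds the new methylene C3, the nitrogen N2 holds the former H4, and the double bond of the alkene has moved. C9-C6 drops to a single bond, C4-C9 rises to a double bond, and C3-N2 drops to a single bond. At the saddle point the reacting atoms H4, N2, C3, C6, C9 and C4 form a ring of six atoms. The saddle point and the minima on both sides of it were optimised at B3LYP-D3(BJ)/def2-SVP; every other level is a single point on those geometries. How high is the barrier at the level of the geometries? What do the other two levels give for the same step? How does the number move when the dispersion term is left out, and how when functional and basis set are exchanged? For the energies one convention applies: what follows is electronic energy at B3LYP-D3(BJ)/def2-SVP in the gas phase wherever nothing else is named, with each barrier counted from the separated molecules. At the level of the optimisation the calculation gives a barrier of 30.8 kcal/mol in electronic energy above the separated molecules at B3LYP-D3(BJ)/def2-SVP in the gas phase. The same functional taken alone gives a barrier of 38.2 kcal/mol in electronic energy above the separated molecules at B3LYP/def2-SVP//B3LYP-D3(BJ)/def2-SVP in the gas phase. The third level gives a barrier of 37.1 kcal/mol in electronic energy above the separated molecules at ωB97M-V/def2-TZVP//B3LYP-D3(BJ)/def2-SVP in the gas phase. As for the dispersion term, at B3LYP-D3(BJ)/def2-SVP, in electronic energy, the D3(BJ) dispersion term lowers the barrier, counted from the separated molecules, by 7.4 kcal/mol. For the remaining level the calculation finds that going from B3LYP-D3(BJ)/def2-SVP to ωB97M-V/def2-TZVP//B3LYP-D3(BJ)/def2-SVP, in electronic energy in the gas phase, raises the barrier, counted from the separated molecules, by 6.3 kcal/mol.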